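In `CCO[C:4](OCC)=[C:8]=O`, two ethoxy groups sit on C4, and C4 is double-bonded to C8, which carries the carbonyl oxygen. In `C[C:7]#[CH:6]`, a methyl group sits on C7, while C6 is the terminal carbon and bears a hydrogen. The step as drawn is `CCO[C:4](OCC)=[C:8]=O.C[C:7]#[CH:6]>>CCO[C:4]1(OCC)[C:8](=O)[CH:6]=[C:7]1C`.

The step drawn here, read from left to right, is a [2+2] cycloaddition of a ketene with an alkyne to a cyclobutenone.

Which bonds change? Two bonds form, C4-C7 and C8-C6. C4-C8 drops to a single bond. C6-C7, a triple bond on the left, is a double bond on the right. Read on the product `CCO[C:4]1(OCC)[C:8](=O)[CH:6]=[C:7]1C`, the atoms C4, C8, C6 and C7 make a four-membered ring. C4 holds both ethoxy groups and stands next to the carbonyl carbon C8 on one side and the methyl-bearing C7 on the other. The hydrogen-bearing C6 closes the ring between C7 and C8.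

Where do the structures of the path come from? The saddle point and the minima on both sides were optimised at B3LYP-D3(BJ)/def2-SVP. The other two levels are single points on those geometries. Two questions are open: how high is the barrier at each level, and how far apart do the levels put it?

For the energies, energies are given in electronic energy at B3LYP-D3(BJ)/def2-SVP in the gas phase, unless something else is named, and a barrier is counted from the separated molecules. The optimised saddle point lies at a 6.5 kcal/mol barrier in electronic energy above the separated molecules at B3LYP-D3(BJ)/def2-SVP in the gas phase.

What do the single points give for that saddle point? The first of them comes to an 11.6 kcal/mol barrier in electronic energy above the separated molecules at M06-2X/def2-TZVP//B3LYP-D3(BJ)/def2-SVP in the gas phase. The second comes to a 13.2 kcal/mol barrier in electronic energy above the separated molecules at ωB97X-D/def2-TZVP//B3LYP-D3(BJ)/def2-SVP in the gas phase.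

What separates the two ends of the step? The geometry's own level gives a -60.9 kcal/mol reaction energy in electronic energy between the separate, relaxed molecules of the two sides at B3LYP-D3(BJ)/def2-SVP in the gas phase. The first single point gives a -56.0 kcal/mol reaction energy in electronic energy between the separate, relaxed molecules of the two sides at M06-2X/def2-TZVP//B3LYP-D3(BJ)/def2-SVP in the gas phase, and the second gives a -59.9 kcal/mol reaction energy in electronic energy between the separate, relaxed molecules of the two sides at ωB97X-D/def2-TZVP//B3LYP-D3(BJ)/def2-SVP in the gas phase.

How far does each barrier stand from the one at the geometry's own level? Taking the levels in the same order, set against B3LYP-D3(BJ)/def2-SVP, M06-2X/def2-TZVP//B3LYP-D3(BJ)/def2-SVP raises the barrier, counted from the separated molecules, by 5.1 kcal/mol, both in electronic energy in the gas phase. For the remaining level, set against B3LYP-D3(BJ)/def2-SVP, ωB97X-D/def2-TZVP//B3LYP-D3(BJ)/def2-SVP raises the barrier, counted from the separated molecules, by 6.7 kcal/mol, both in electronic energy in the gas phase.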